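Study notes on this step: `O=c1o[cH:3][cH:4][cH:8][cH:5]1.C[C:7]([N+](=O)[O-])=[CH2:9]>>C[C@@:7]1([N+](=O)[O-])[C@H:5]2C(=O)O[C@H:3]([CH:4]=[CH:8]2)[CH2:9]1`. The forecaster's first thought on seeing the structures: the carbonyl and the ring oxygen would stabilise the ring and would make it costly to bend.

As drawn, from left to right, this step is a Diels-Alder reaction of a 2-pyrone with an alkene. Partner A is `O=c1[cH:5][cH:8][cH:4][cH:3]o1`, which bears C3, C4, C5 and C8, and partner B is `[CH2:9]=[C:7](C)[N+](=O)[O-]`, which bears C7 and C9. Two bonds form, C5-C7 and C3-C9. C5 sits next to the carbonyl carbon and C3 sits next to the ring oxygen. C9 is the methylene end of partner B, and C7 carries the methyl group and the nitro group.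

The forecaster reasoned that the nitro group would activate C9 toward attack. It thought that the ring oxygen would push density toward C5 and make that the richer end of the ring. The forecaster judged that the drawn pairing of C5 with C7 would keep the best donor end away from the best acceptor end. It expected the new quaternary centre at C7 to hold the C5-C7 bond back. So C3-C9 should be the short bond of the saddle point and C5-C7 should be the long one. The forecaster expected a barrier above that of a simple activated pair, since the ring would give up its stabilisation and the pairing would be the electronically poorer one. It concluded that one bond far along and the other only started would place the transition state in the central region of the path.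

Now the saddle point itself, which has a single imaginary frequency of 547i cm-1. Along the path the bonds change in one stage. The optimised structure has C5-C7 measuring 2.46 Å at the transition state. The forecast of 2.60 Å for C5-C7 came out 0.14 Å too long, which counts as a hit. The other new bond comes with C3-C9 measuring 1.99 Å. The forecast of 2.20 Å for C3-C9 came out 0.21 Å too long. For scale, the finished molecule has C5-C7 measuring 1.56 Å at the product end of the path and C3-C9 measuring 1.54 Å.

Next, how far each bond has travelled. A note on terms: by bond order is meant the Wiberg bond order in the IAO basis, by charge the IAO charge, at B3LYP-D3(BJ)/def2-SVP. Around the ring of partner A the transition state has a C8-C4 bond order of 1.46 at the transition state, a C5-C8 bond order of 1.42 and a C4-C3 bond order of 1.29. Partner B shows a C7-C9 bond order of 1.38. The new bonds stand at a C5-C7 bond order of 0.25 and a C3-C9 bond order of 0.50. In terms of progress, C5-C7 has covered 27% of the way to its product bond order, and C3-C9 has covered 50% of the way to its product bond order. On the sequence, along the path C3-C9 changes before C5-C7. Looking at the motion across the saddle point, C3-C9 makes up 80% of the stretching of the two forming bonds in the imaginary mode. The pair of new bonds has a synchronicity of 0.69 at the transition state. The two forming bonds have made 38% of their change in bond order on average at the transition state. The blind forecast that the transition state would be central does not hold: the transition state is early.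

Energies now. The level is ωB97M-V/def2-TZVP//B3LYP-D3(BJ)/def2-SVP in the gas phase and the energies are given in electronic energy with zero-point energy, unless something else is named; a barrier is counted from the separated molecules. Pairing up the frontier orbitals of the two molecules, the gap from the HOMO of partner A to the LUMO of partner B at B3LYP-D3(BJ)/def2-SVP, 4.2 eV, is smaller than the gap from the HOMO of partner B to the LUMO of partner A at B3LYP-D3(BJ)/def2-SVP, 6.1 eV. On the cost of reshaping them, the electronic distortion energy of partner A at B3LYP-D3(BJ)/def2-SVP in the gas phase, 21.4 kcal/mol, is larger than that of partner B, 13.9 kcal/mol. Once reshaped, the two partners meet with an electronic interaction energy of -23.4 kcal/mol between the two distorted partners at the transition state at B3LYP-D3(BJ)/def2-SVP in the gas phase. For the whole step the calculation has a reaction energy of -27.5 kcal/mol in electronic energy with zero-point energy between the separate, relaxed molecules of the two sides at ωB97M-V/def2-TZVP//B3LYP-D3(BJ)/def2-SVP in the gas phase. The climb starts with a barrier of 12.0 kcal/mol in electronic energy above the separated molecules at B3LYP-D3(BJ)/def2-SVP in the gas phase. The figure to compare comes out as a barrier of 18.7 kcal/mol in electronic energy with zero-point energy above the separated molecules at ωB97M-V/def2-TZVP//B3LYP-D3(BJ)/def2-SVP in the gas phase. The blind forecast of 23.0 kcal/mol for the barrier in electronic energy with zero-point energy above the separated molecules at ωB97M-V/def2-TZVP//B3LYP-D3(BJ)/def2-SVP in the gas phase came out 4.3 kcal/mol too high.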